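The atoms and their bonds stay the same on both sides of this step. Start and end share one drawing: `[cH:6]1c(C#Cc2cc(C)ncc2)n[c:7]([CH3:8])[n:10]1-[c:1]1[cH:4]cc(c[c:3]1[F:5])F`. I take my geometries and energies from a single source. The origin of energies and coordinates is OrbMol v2, a neural network potential. Now I read the drawing from the middle outward.

I find the imidazole ring first. N10 sits in it, bonded to C7 and C6. The carbon beyond C6 carries an alkyne, and the alkyne runs out to a pyridine ring. That pyridine has a methyl group beside its ring nitrogen. I set this whole arm aside. N10 also holds C1 of a difluorophenyl ring, and that single bond is my axis. One fluorine sits opposite C1, on the line of the axis, and it only rides along. I name the motion now. The step is the passage of two linked aromatic rings through one plane.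

Next I check who flanks the axis. Of the four atoms beside the axis, C3 bears a fluorine, C4 bears a hydrogen, C7 bears a methyl group and C6 bears a hydrogen. I follow the pairs as the rings turn. Going through the plane brings C7 past C4 and C6 past C3.

The drawing leaves several things open. How far from a shared plane do the rings rest? Which contacts tighten at the crossing? Does the frame around the axis give way? What does the crossing cost, and do the ends lie level?

I begin with the shape. The twist about N10-C1 is about 70° in the first minimum, 0° in the transition structure and about 70° in the second minimum. The dihedral angle C7-N10-C1-C3 measures 180° at the saddle point.

I turn to the contacts. Where C7 passes C4, H8···H4 closes to 2.03 Å in the transition structure. At the saddle point, where C6 meets C3, H6···F5 is down to 2.03 Å.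

Then I look at the frame. The angle N10-C1-C3 runs from 120° in the first minimum to 123° at the saddle and to 120° in the second minimum. N10-C1 is 1.42 Å in the first minimum, 1.43 Å at the transition state and 1.42 Å in the second minimum.

I come to the energies. Values are gas-phase electronic energy, counted from the starting form, where nothing else is named. The crossing costs a barrier of 7.2 kcal/mol in electronic energy. The path started from a single initial conformer. Beside it I write down 9.0 kcal/mol as the free energy of activation at 298 K (low modes treated after Grimme).

I compare the ends. End minus start comes to 0.0 kcal/mol in electronic energy, and the two count as level. In free energy at 298 K, the end minus the start is -0.1 kcal/mol.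

I note where the numbers come from. The potential aims to copy ωB97M-V with def2-TZVPD. I look back at the pairs and mark the other route on my list. The passage with C7 facing C3 was not computed.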